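A: The forecaster saw the drawn structures and the bonds marked to change. It saw no computed number. Drawn in full, the step is `C(c1nc(no1)C)Oc1ccc(C([C:7](=[CH2:8])C)=O)c(c1)C.C[N:4]([CH2:6])C>>C[C:7]([CH2:8][CH2:6][N:4](C)C)C(=O)c1c(C)cc(cc1)OCc1nc(no1)C`.

B: What can anyone read off that?

A: In the dimethylaminomethyl radical, C6 is bonded to N4 and carries the unpaired electron. In the substrate, the methylene carbon C8 is double-bonded to C7, and C7 bears a methyl group and the ketone carbonyl. The C8-C6 bond forms. C8-C7 turns into a single bond. In the product the unpaired electron sits on C7. As drawn, the step is an attack of a carbon radical on the methylene carbon of an alkene that bears a carbonyl group.

B: And the reasoning toward a barrier?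

A: The forecaster reasoned that the lone pair on N4 stabilised a nucleophilic radical at C6. It judged the aryl ketone to make the enone electron-poor. The forecaster expected well-matched polarity. It thought the unsubstituted carbon C8 would cost little in the approach.

B: Did the forecaster count anything against that?

A: It expected the attraction between the bound partners to add some height. The forecaster concluded that the intrinsic barrier should be small even so.

B: And the geometry at the saddle point?

A: The forecaster reasoned that a carbon-carbon sigma bond replacing a pi bond should make the step strongly exothermic. It expected a stabilised radical on C7 as well. The transition state should then be early, with the forming bond C8-C6 long.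

B: Now the calculation. What stands behind its numbers?

A: Both energies and geometries come from a neural network potential named OrbMol v2. Counting starts at the complex of both partners, with gas-phase electronic energy.

B: How high is the barrier, then?

A: The calculation finds a barrier of 1.6 kcal/mol. The blind forecast of 5.5 kcal/mol for the barrier was 3.9 kcal/mol too high. The start is one located arrangement of the partners, in one conformer, which need not be the lowest.

B: And the energy of the whole step?

A: The drawn step carries a reaction energy of -26.6 kcal/mol, between the minima at either end.

B: How do the neighbouring bonds look in the three pictures?

A: The alkene bond of the substrate shows C8-C7 measuring 1.33 Å in the path's first minimum, then C8-C7 at 1.35 Å at the saddle and C8-C7 at 1.48 Å at the end of the path. The carbon-nitrogen bond of the radical shows N4-C6 of length 1.38 Å at the reactant end of the path, then N4-C6 at 1.37 Å at the transition state and N4-C6 at 1.45 Å at the product end.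

B: And the new bond?

A: The optimised structures give C8-C6 at 1.55 Å at the end of the path and C8-C6 at 2.55 Å in the transition state. The forecast of 2.40 Å for C8-C6 was 0.15 Å too short. The potential imitates ωB97M-V in def2-TZVPD.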